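I start with the bonds. The step as drawn: `CO[C:5](=[O:4])[CH-:8][N+:9]#[C:2]c1ccc(C(C)=O)cc1>>CO[c:5]1[o:4][c:2](-c2ccc(C(C)=O)cc2)[n:9][cH:8]1`. One bond has to be made: C2-O4. None is drawn as broken. On the left, C5 carries the methoxy group and a double bond to O4. C8 bears a formal minus charge and N9 a formal plus charge. C2 is triply bonded to N9 and carries the aryl ring with its acetyl group. On the right, C5-O4 drops to a single bond and C8-C5 gains double-bond character. C2-N9 drops from a triple to a double bond and now stands in the ring. The product holds a five-membered ring. The step drawn here, read from left to right, is a ring closure of a C-acyl nitrile ylide to an oxazole.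

So I know what changes. How high is the barrier to this closure? And how far does that number differ from one level to another? I pin down the geometry now. The saddle point and the minima on both sides were optimised at B3LYP-D3(BJ)/def2-SVP. Every other level here is a single point on those geometries. Here the level is B3LYP-D3(BJ)/def2-SVP in the gas phase, energies are told in electronic energy and a barrier is measured from the reactant at its lowest located minimum, save where something else is named.

I take the shifts now, one at a time. I begin with the same basis set. From B3LYP-D3(BJ)/def2-SVP to B3LYP/def2-SVP//B3LYP-D3(BJ)/def2-SVP the barrier, counted from the reactant at its lowest located minimum, rises by 1.3 kcal/mol; both barriers are in electronic energy in the gas phase. Next comes a new basis set. From B3LYP-D3(BJ)/def2-SVP to B3LYP-D3(BJ)/def2-TZVP//B3LYP-D3(BJ)/def2-SVP the barrier, counted from the reactant at its lowest located minimum, moves by 0.7 kcal/mol: the two values count as about the same; both barriers are in electronic energy in the gas phase. Now I turn to another name. From B3LYP-D3(BJ)/def2-SVP to M06-2X/6-31G(d)//B3LYP-D3(BJ)/def2-SVP the barrier, counted from the reactant at its lowest located minimum, moves by 0.8 kcal/mol: the two values count as about the same; both barriers are in electronic energy in the gas phase. One more name goes on my list. From B3LYP-D3(BJ)/def2-SVP to PBE0-D3(BJ)/def2-TZVP//B3LYP-D3(BJ)/def2-SVP the barrier, counted from the reactant at its lowest located minimum, moves by 0.3 kcal/mol: the two values count as about the same; both barriers are in electronic energy in the gas phase.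

Now I write down the barriers themselves, in that same order. With the saddle point and the minima on both sides kept as optimised at B3LYP-D3(BJ)/def2-SVP, the barrier in electronic energy above the reactant at its lowest located minimum in the gas phase comes to 6.0 kcal/mol at B3LYP-D3(BJ)/def2-SVP, 7.3 kcal/mol at B3LYP/def2-SVP, 6.7 kcal/mol at B3LYP-D3(BJ)/def2-TZVP, 6.8 kcal/mol at M06-2X/6-31G(d), 6.3 kcal/mol at PBE0-D3(BJ)/def2-TZVP and 7.0 kcal/mol at ωB97X-D/def2-TZVP.

That leaves the two ends of the step. What energy separates the product from the reactant? I begin with a reaction energy of -23.3 kcal/mol between the reactant and the product, each at its lowest located minimum, in electronic energy at B3LYP-D3(BJ)/def2-SVP in the gas phase. Beside it I put a reaction energy of -22.2 kcal/mol between the reactant and the product, each at its lowest located minimum, in electronic energy at B3LYP/def2-SVP//B3LYP-D3(BJ)/def2-SVP in the gas phase. Then I note a reaction energy of -20.3 kcal/mol between the reactant and the product, each at its lowest located minimum, in electronic energy at B3LYP-D3(BJ)/def2-TZVP//B3LYP-D3(BJ)/def2-SVP in the gas phase. My next entry is a reaction energy of -31.9 kcal/mol between the reactant and the product, each at its lowest located minimum, in electronic energy at M06-2X/6-31G(d)//B3LYP-D3(BJ)/def2-SVP in the gas phase. After that I have a reaction energy of -27.0 kcal/mol between the reactant and the product, each at its lowest located minimum, in electronic energy at PBE0-D3(BJ)/def2-TZVP//B3LYP-D3(BJ)/def2-SVP in the gas phase. I close my list with a reaction energy of -27.7 kcal/mol between the reactant and the product, each at its lowest located minimum, in electronic energy at ωB97X-D/def2-TZVP//B3LYP-D3(BJ)/def2-SVP in the gas phase.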